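On seeing `C/[CH:8]=[CH:10]/CC#N.C[C:3](=[O:2])[O:5][OH:6]>>C[C@H:8]1[C@H:10](CC#N)[O:6]1.C[C:3]([OH:2])=[O:5]` the forecaster thought of one oxygen on the move; it reasoned that O6 would pass from O5 to both C8 and C10. The step drawn here, read from left to right, is an epoxidation of an alkene by a peracid (the Prilezhaev reaction). Partner A is `C/[CH:8]=[CH:10]/CC#N`, which bears C8 and C10, and partner B is `C[C:3](=[O:2])[O:5][OH:6]`, which bears H6, O2, C3, O5 and O6.

What can be read off the drawing before anything is computed? In partner A, C8 carries a methyl group and C10 carries a cyanomethyl group, and the two carbons are joined by a double bond. In partner B, O6 bears H6 and is joined to O5; O5 is joined to C3, and C3 carries O2 by a double bond. The bonds that must form are C8-O6, C10-O6 and H6-O2, and the bonds that must break are O6-H6 and O6-O5.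

What has to be known before a height can be named? The forecaster reasoned from the two ends of the double bond. The forecaster reasoned that the methyl group would make C8 the somewhat richer carbon and that the cyano group would slightly deplete C10, a ranking that is probably mistaken, since a methyl group tends to enrich the far carbon of a double bond, here C10. It judged that the two effects would roughly cancel. The alkene should then behave like an ordinary, mildly deactivated olefin. The forecaster expected a barrier near that of a simple alkyl alkene, perhaps a little above it because the cyano group would withdraw from the pi system.

And the saddle point, what should it look like? The forecaster pictured the new carbon-oxygen bonds as still long there. It reasoned that both would form together as the oxygen approached the pi bond. It reasoned that C8-O6 would be marginally the longer one because the oxygen would lean toward the carbon better able to accept it. The forecaster thought that H6 would remain largely on O6 and that O6-H6 would be stretched only modestly toward O2. It concluded that the transition state would lie early because the forming bonds would be far from their final lengths and the proton would not yet have moved.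

Each of these points can now be questioned in turn. Is there one saddle point between the two sides, or does the path pause somewhere? The optimised structure has a single imaginary frequency of 437i cm-1, and the path runs in one stage. Before any height can be stated, the terms have to be fixed: what follows is electronic energy at ωB97X-D/def2-TZVP on geometries from B3LYP-D3(BJ)/def2-SVP in the gas phase, with each barrier counted from the separated molecules, wherever nothing else is named. How much energy separates the two ends of the step? The whole step comes with a reaction energy of -52.2 kcal/mol in electronic energy between the separate, relaxed molecules of the two sides at ωB97X-D/def2-TZVP//B3LYP-D3(BJ)/def2-SVP in the gas phase. How much does the height of the barrier depend on the method chosen? One set of structures, the saddle point and the minima on both sides as optimised at B3LYP-D3(BJ)/def2-SVP, gives a barrier in electronic energy above the separated molecules in the gas phase of 12.7 kcal/mol at B3LYP-D3(BJ)/def2-SVP, 28.3 kcal/mol at M06-2X/def2-TZVP, 24.2 kcal/mol at ωB97M-V/def2-TZVP, 22.7 kcal/mol at ωB97X-D/def2-SVP and 23.9 kcal/mol at ωB97X-D/def2-TZVP. The blind forecast of 17.0 kcal/mol for the barrier in electronic energy above the separated molecules at ωB97X-D/def2-TZVP//B3LYP-D3(BJ)/def2-SVP in the gas phase proved 6.9 kcal/mol too low.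

Now the distances around O6. How near has it come to C8? The saddle point has C8-O6 at 2.12 Å at the transition state. The forecast of 2.04 Å for C8-O6 proved 0.08 Å too short, which counts as a hit. And the other carbon? C8-O6 at the transition state, 2.12 Å, is longer than C10-O6, 2.00 Å. For scale, the path gives C8-O6 at 1.44 Å at the product end of the path and C10-O6 at 1.43 Å.

What of the proton that must leave O6? Its bond has O6-H6 at 0.99 Å at the reactant end of the path and O6-H6 at 1.02 Å at the transition state. The forecast of 1.04 Å for O6-H6 proved 0.02 Å too long, which counts as a hit. How close is H6 to its new partner? The saddle point has H6-O2 at 1.57 Å, and the path ends with H6-O2 at 0.99 Å at the product end of the path. And the link between the two oxygens? It has O6-O5 at 1.43 Å at the reactant end of the path and O6-O5 at 1.85 Å at the transition state.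

Distances say where atoms stand, and the next questions need another measure. The charges are IAO charges and the bond orders are of Wiberg's kind, in the IAO basis, at B3LYP-D3(BJ)/def2-SVP. Does electron density pass between the two molecules on the way up? Partner A has given up 0.34 e of charge at the transition state, and partner B has taken up 0.34 e of charge at the transition state. Atom O5 is one place to look: it stands as O5 with a charge of -0.15 e at the reactant end of the path and O5 with a charge of -0.35 e at the transition state. On partner A, the carbon that carries the methyl group stands as C8 with a charge of -0.11 e at the reactant end of the path and C8 with a charge of -0.01 e at the transition state. What do the frontier orbitals of the separate partners say? The gap from the HOMO of partner A to the LUMO of partner B at B3LYP-D3(BJ)/def2-SVP, 7.0 eV, is smaller than the gap from the HOMO of partner B to the LUMO of partner A at B3LYP-D3(BJ)/def2-SVP, 7.6 eV.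

What do the bond orders say of the two new bonds? The bond order of C8-O6 at the transition state, 0.28, is smaller than that of C10-O6, 0.34. And of the two bonds at O6 that must break? The bond order of O6-O5 at the transition state, 0.50, is smaller than that of O6-H6, 0.68.

There remains the question of position: how far has each bond come at the saddle point? C8-O6 has covered 31% of the way to its product bond order at the transition state, and C10-O6 has covered 37% of the way to its product bond order. O6-O5 has covered 48% of the way to its product bond order, and H6-O2 has covered 18% of the way to its product bond order. For the bond that H6 must leave, O6-H6 has covered 13% of the way to its product bond order. On average the several forming and breaking bonds stand at 29% of their change in bond order. The blind forecast that the transition state would be early holds: the saddle point is early.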